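`C[c:7]1[c:2](N)o[cH:1][cH:8]1`

Let's start with the bonds you have to make and break. C2-C1 forms, a new bond that closes across the ring. C2-C7 drops to a single bond, C7-C8 rises to a double bond, and C1-C8 drops to a single bond. So one new bond appears, three ring bonds change their order, and no atom leaves.

Here is the hydrogen member, with the labels on the reacting atoms: `C[c:7]1[c:2](N)o[cH:1][cH:8]1>>C[C:7]1=[CH:8][C@@H:1]2O[C@@:2]21N`. The reactant `C[c:7]1[cH:8][cH:1]o[c:2]1N` is a five-membered ring with one oxygen. The product `C[C:7]1=[CH:8][C@@H:1]2O[C@:2]12N` is drawn with a three-membered ring that holds that oxygen, fused to a four-membered carbon ring. Walk around the drawing and check it for yourself. In the reactant, C2 and C7 share a double bond, and so do C1 and C8. C1 and C2 stand on either side of the ring oxygen. In the product, the one double bond lies between C7 and C8, while C1 has bonds to C2, C8, oxygen and hydrogen.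

What do all four members share? In each of them, C2 carries an amino group, C7 carries a methyl group and C1 carries a hydrogen. What differs, then? The group on C8, and nothing else. Where does that group sit? C8 is no end of the new bond, yet it is bonded to C1, which is one end, and both of its ring bonds, C1-C8 and C7-C8, are on your list of changes.

Now sort the members by the atom attached to C8. You have hydrogen in the hydrogen member, carbon in the methyl member `C[c:8]1[cH:1]o[c:2](N)[c:7]1C`, nitrogen in the amino member `C[c:7]1[c:8](N)[cH:1]o[c:2]1N` and oxygen in the hydroxy member `C[c:7]1[c:8](O)[cH:1]o[c:2]1N`. That gives you two pairs as drawn: hydrogen and methyl on one side, amino and hydroxy on the other, with C8 joined to an atom other than carbon or hydrogen.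

So here are your open questions. How high is the climb for each member? Do the two pairs show up in the numbers? What happens at the transition state, and what else changes from member to member?

Take the energies next. Energies are given in electronic energy at ωB97M-V/def2-TZVP//B3LYP-D3(BJ)/def2-SVP in the gas phase, unless something else is named, and a barrier is counted from the minimum at the reactant end of the path. In the calculation, in rising order of the barrier in electronic energy above the minimum at the reactant end of the path at ωB97M-V/def2-TZVP//B3LYP-D3(BJ)/def2-SVP in the gas phase: the hydroxy member, 75.0 kcal/mol, and the amino member, 76.0 kcal/mol, about the same; the methyl member, 85.2 kcal/mol; the hydrogen member, 88.3 kcal/mol. The four members span a range of 13.3 kcal/mol between the lowest and the highest value of the barrier in electronic energy above the minimum at the reactant end of the path at ωB97M-V/def2-TZVP//B3LYP-D3(BJ)/def2-SVP in the gas phase in the series.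

Turn now to the transition state itself. Charges are IAO charges and bond orders are Wiberg bond orders in the IAO basis, at B3LYP-D3(BJ)/def2-SVP. How far along the path does each member stand? The transition state of the hydrogen member is early, and the transition state of the methyl member is central. Next, the transition state of the amino member is central, and the transition state of the hydroxy member is central.

What about the new bond at that point? The saddle points show C2-C1 measuring 1.86 Å at the transition state of the hydrogen member and C2-C1 measuring 1.86 Å at the transition state of the methyl member. Next come C2-C1 measuring 1.83 Å at the transition state of the amino member and C2-C1 measuring 1.82 Å at the transition state of the hydroxy member.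

And the charge on C1, the atom bonded to C8 and one end of the new bond? As computed, in rising order of the charge on C1 at the transition state: the hydroxy member, -0.27 e, and the amino member, -0.25 e, and the methyl member, -0.25 e, about the same; the hydrogen member, -0.22 e.

Now the reaction energies. From the optimised minima, in rising order of the reaction energy in electronic energy between the minima at the two ends of the path at ωB97M-V/def2-TZVP//B3LYP-D3(BJ)/def2-SVP in the gas phase: the amino member, 57.0 kcal/mol, and the hydroxy member, 57.9 kcal/mol, about the same; the methyl member, 60.9 kcal/mol; the hydrogen member, 62.6 kcal/mol. Does the reaction energy go along with the barrier here?

Among the four members, in every pair that differs in both, the lower barrier in electronic energy above the minimum at the reactant end of the path at ωB97M-V/def2-TZVP//B3LYP-D3(BJ)/def2-SVP in the gas phase goes with the lower reaction energy between the minima at the two ends of the path.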